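The groups at the reacting atoms can be read straight off the drawing: `CCC(=O)[C@@H:4]1[CH2:5][C:6](OC)=[N:8]1>>CCC(=O)/[CH:4]=[N:8]/[C:6](OC)=[CH2:5]`. C4 carries a propanoyl group, a ketone carbonyl with an ethyl chain on its far side, joined through the carbonyl carbon, and it carries one hydrogen. C4 is also the one stereocentre of the reactant. C5, next to it, is a plain methylene with two hydrogens and no substituent. C6 carries a methoxy group through its oxygen and has its double bond to N8. N8 has no substituent at all: it links C6 and C4 and closes the ring. Going round, C4, C5, C6 and N8 make up a four-membered ring of three carbons and one nitrogen, with the ketone on one side and the methoxy group on the other.

The step drawn here, read from left to right, is a four-electron ring opening of a 1-azetine.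

Now the bookkeeping, which is what a chemist does with any drawn step. One bond breaks and none forms as a new connection. C5-C4 breaks, and with that the ring is gone. N8-C4 rises to a double bond. C5-C6 rises to a double bond. C6-N8 drops to a single bond. The product is an open chain that runs C4, N8, C6, C5. C4 keeps its hydrogen and its propanoyl group, and it is now an imine carbon with the ketone carbonyl directly attached. N8 stands in the middle of the chain, between the two double bonds. C6 keeps its methoxy group, and the oxygen now sits on a carbon-carbon double bond. C5 has become a terminal methylene end. The ethyl chain and the ketone carbonyl are drawn the same on both sides. The stereocentre at C4 is gone in the product, and the new imine is drawn with a defined geometry. So the four ring atoms stay in one piece as a chain, and the whole change is one broken connection and three reshuffled bond orders. Where along that reshuffling does the top of the path lie?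

How far a bond has come means the share that it has made of its change in Wiberg bond order between the path's two ends; energies are electronic, at B3LYP-D3(BJ)/def2-SVP, in the gas phase, counted from the minimum at the reactant end of the path. 33.5 kcal/mol is the barrier, +2.6 kcal/mol the reaction energy. The saddle point has C5-C4 at 2.17 Å (bond order 0.55). There the breaking bond has come 48% of its way; in its class, 284 steps computed alike, the median is 46% and eight of ten lie between 44% and 50%: this step lies inside that span. These steps split at their median reaction energy, -6.2 kcal/mol: the more downhill half has its saddle points at a median of 45%, the other half at 47%: in this class the bonds have come less far at the saddle points of the more downhill steps; this step is of the less downhill half. Its class beside two others computed alike, in the order of their median reaction energies; each gives that median and the median of how far the bonds have come at the saddle points: an addition of a singlet carbene to an alkyne (a cyclopropene forms), 45 steps: -66.8 kcal/mol, 26%; a loss of carbon dioxide from a beta-lactone ([2+2] cycloreversion to an alkene), 142 steps: -14.7 kcal/mol, 59%; this step's class, 284 steps: -6.2 kcal/mol, 46%. Eight of ten or more of the steps of this step's class keep within 4 points of its median; allow for as much on a next step of the class; less far the more downhill that next step is.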